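`C[Si](C)(C)[C@@:6]1(C)[CH2:4][C:1](=O)[O:2]1`

Two bonds have to break in this step: C4-C6 and O2-C1. No new bond forms as drawn. What you gain is bond order: C4-C1 rises to a double bond, and C6-O2 rises to a double bond. Now look at the molecules. The reactant `C[C@]1([Si](C)(C)C)CC(=O)O1` is a four-membered ring with a methyl group and a trimethylsilyl group on one ring carbon, and it comes apart into `CC(=O)[Si](C)(C)C` and `C=C=O`.

What do you need to ask here? How high is the barrier to this cleavage? And when somebody quotes "the barrier", which kind of energy do they mean, and counted from where?

Let us fix a convention: energies are given in electronic energy at ωB97M-V/def2-TZVP//B3LYP-D3(BJ)/def2-SVP in the gas phase, unless something else is named, and a barrier is counted from the reactant at its lowest located minimum. On that footing, the calculation finds a 54.2 kcal/mol barrier in electronic energy above the reactant at its lowest located minimum at ωB97M-V/def2-TZVP//B3LYP-D3(BJ)/def2-SVP in the gas phase.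

What happens when you include the vibrations? With the zero-point term, the computed value is a 51.5 kcal/mol barrier in electronic energy with zero-point energy above the reactant at its lowest located minimum at ωB97M-V/def2-TZVP//B3LYP-D3(BJ)/def2-SVP in the gas phase. Moving on to enthalpy, you get a 51.8 kcal/mol barrier in enthalpy above the reactant at its lowest located minimum at ωB97M-V/def2-TZVP//B3LYP-D3(BJ)/def2-SVP in the gas phase.

Next comes the free energy. The free energy of activation is the difference in free energy between the saddle point and the reactant, the quantity that transition state theory turns into a rate constant. For this step you have a 51.4 kcal/mol barrier in free energy (harmonic, 1 atm) above the reactant at its lowest located minimum at ωB97M-V/def2-TZVP//B3LYP-D3(BJ)/def2-SVP in the gas phase.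

What about the low modes? Treating them after Grimme gives a 51.2 kcal/mol barrier in free energy (low modes after Grimme, 1 atm) above the reactant at its lowest located minimum at ωB97M-V/def2-TZVP//B3LYP-D3(BJ)/def2-SVP in the gas phase. Seen as a shift from the starting kind of energy, going from electronic energy to free energy (low modes after Grimme, 1 atm) at B3LYP-D3(BJ)/def2-SVP in the gas phase lowers the barrier, counted from the reactant at its lowest located minimum, by 3.0 kcal/mol.

And the standard state? Here the two treatments come to a 51.4 kcal/mol barrier in free energy (harmonic, 1 M) above the reactant at its lowest located minimum at ωB97M-V/def2-TZVP//B3LYP-D3(BJ)/def2-SVP in the gas phase and a 51.2 kcal/mol barrier in free energy (low modes after Grimme, 1 M) above the reactant at its lowest located minimum at ωB97M-V/def2-TZVP//B3LYP-D3(BJ)/def2-SVP in the gas phase.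

Now, from where is all this counted? One molecule stands at the start, so there are no two partners to consider. The path has a minimum of its own at the reactant end, and from that starting point you read a 54.2 kcal/mol barrier in electronic energy above the minimum at the reactant end of the path at ωB97M-V/def2-TZVP//B3LYP-D3(BJ)/def2-SVP in the gas phase.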